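Which bonds change in the step `C(/c1ccccc1)=C\[C@H]([N:6](Cc1cccc2ccccc12)C)C.C[CH2:9][Br:3]>>C[C@H](/C=C/c1ccccc1)[N@@+:6](C)(Cc1cccc2ccccc12)[CH2:9]C.[Br-:3]`, and what does its transition state look like?

N6 carries three carbon groups: a methyl group, a methylene joined to a naphthalene ring system, and a carbon that bears a methyl group and a phenyl-substituted alkene. N6 bears no hydrogen. C9 is a methylene that bears a methyl group and Br3. The alkene and the aromatic rings hold none of the changing bonds. The N6-C9 bond forms and the C9-Br3 bond breaks. In the product N6 carries four different carbon groups and a formal positive charge, and Br3 stands alone as bromide.

The drawing shows a halide displacement at carbon by a tertiary amine.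

How long are the two bonds at the transition state? The bromoethane has C9-Br3 at 1.96 Å at the start of the path. The saddle point shows lengths of 2.01 Å for N6-C9 and 2.56 Å for C9-Br3 at the saddle. The charged product has N6-C9 of length 1.52 Å at the path's end.

What bond orders belong to the saddle point? For the bonding, Wiberg bond orders and charges are from GFN2-xTB. This structure carries an N6-C9 bond order of 0.36 at the saddle point and a C9-Br3 bond order of 0.50.

Which molecule supplies electrons to the other? In the calculation, the substrate has given up charge at the saddle point, and the bromoethane has taken up charge at the saddle point.

How high is the climb to this structure?

The source of structures and energies is a neural network potential, OrbMol v2.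

For the energy, counting starts at the separate molecules, in gas-phase electronic energy, unless said otherwise.

The step comes out with a barrier of 28.1 kcal/mol. The barrier rests on a single starting conformer. The potential was trained to match ωB97M-V in def2-TZVPD.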